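The forecaster thought first of how plain the carbon ends of one partner looked: two bare methylene groups beside a nitrogen carrying only a methyl. Let us write the step on the board, so that we all read from the same drawing: `C[N+:8](=[CH2:6])[CH2-:4].CCC/[CH:5]=[CH:2]\C>>CCC[C@@H:5]1[CH2:4][N:8](C)[CH2:6][C@@H:2]1C`. As drawn, from left to right, this step is a 1,3-dipolar cycloaddition of an azomethine ylide to an alkene. Partner A is `[CH2:6]=[N+:8]([CH2-:4])C`, which bears C4, C6 and N8, and partner B is `C/[CH:2]=[CH:5]\CCC`, which bears C2 and C5.

We read the drawing slowly before anyone touches an energy. In partner A, N8 stands between C4 and C6, with a formal positive charge on N8 and a formal negative charge on C4. N8 is double-bonded to C6 and single-bonded to C4, and it keeps its methyl group throughout. In partner B, C2 and C5 share a cis double bond; C2 carries a methyl group and C5 carries a propyl group. Two bonds form, C6-C2 and C4-C5, and a ring of five atoms closes through N8. C2-C5 drops to a single bond, and C6-N8 drops to a single bond as well. The approach we follow is the endo one, with the methyl group on the alkene as the reference group.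

Now back to the forecaster's line of thought. The forecaster reasoned that such an unstabilized ylide would have high-lying frontier orbitals and would react readily even with an alkene bearing only alkyl groups. It reasoned that the missing activating group on the alkene would keep the barrier from vanishing, and it concluded that the climb from the complex should still be easy. The forecaster reasoned that matching methylene ends and simple alkyl groups on both alkene carbons should give two forming bonds of nearly equal length. It expected the bond to the methyl-bearing C2 to be slightly shorter than the bond to the propyl-bearing C5. The forecaster argued that a reactive ylide and an exothermic ring closure should mean an early transition state with long forming bonds.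

Now we turn to the calculation. It locates a saddle point with a single imaginary frequency of 308i cm-1. We look at what that mode does to the two new bonds: C6-C2 makes up 52% of the stretching of the two forming bonds in the imaginary mode, and C4-C5 makes up 48% of the stretching of the two forming bonds in the imaginary mode.

Energies come next, and the board needs a convention for them: unless something else is named, barriers are counted from the complex of the two partners and given in electronic energy, in the gas phase, at ωB97M-V/def2-TZVP//B3LYP-D3(BJ)/def2-SVP. How high is the climb from the complex? The calculation gives a 6.5 kcal/mol barrier in electronic energy above the complex of the two partners at ωB97M-V/def2-TZVP//B3LYP-D3(BJ)/def2-SVP in the gas phase. The blind forecast of 13.0 kcal/mol for the barrier in electronic energy above the complex of the two partners at ωB97M-V/def2-TZVP//B3LYP-D3(BJ)/def2-SVP in the gas phase lies 6.5 kcal/mol over the calculated value. Taking the path from end to end, we have a -68.1 kcal/mol reaction energy in electronic energy between the minima at the two ends of the path at ωB97M-V/def2-TZVP//B3LYP-D3(BJ)/def2-SVP in the gas phase.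

What does each partner pay to take up its shape at the saddle point? The electronic distortion energy of partner A at B3LYP-D3(BJ)/def2-SVP in the gas phase, 6.1 kcal/mol, and that of partner B, 6.1 kcal/mol, are about the same. Their contact there brings an electronic interaction energy of -12.9 kcal/mol between the two distorted partners at the transition state at B3LYP-D3(BJ)/def2-SVP in the gas phase. On the orbitals of the two partners, the gap from the HOMO of partner A to the LUMO of partner B at B3LYP-D3(BJ)/def2-SVP, 4.8 eV, is smaller than the gap from the HOMO of partner B to the LUMO of partner A at B3LYP-D3(BJ)/def2-SVP, 6.6 eV.

Now the geometry we all want to see. The optimised structure has C6-C2 measuring 2.47 Å at the transition state. The forecast of 2.22 Å for C6-C2 is 0.25 Å shorter than the calculated value. The other new bond comes in with C4-C5 measuring 2.46 Å. The forecast of 2.27 Å for C4-C5 is 0.19 Å shorter than the calculated value. Side by side, C6-C2 at the transition state, 2.47 Å, and C4-C5, 2.46 Å, are about the same. For scale, we write down C6-C2 measuring 1.55 Å at the product end of the path and C4-C5 measuring 1.53 Å.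

How far have the bonds come, then? We need one more convention here: bond orders are Wiberg bond orders in the IAO basis and charges are IAO charges, at B3LYP-D3(BJ)/def2-SVP. The two new bonds show a bond order of 0.26 for C6-C2 at the transition state and a bond order of 0.26 for C4-C5. The bonds already present in the partners show a bond order of 1.33 for C6-N8, a bond order of 1.64 for C2-C5 and a bond order of 1.33 for N8-C4. Charge moves between the partners at this point as well: partner A has given up 0.12 e of charge at the transition state, and partner B has taken up 0.12 e of charge at the transition state. Along the path the bonds change in one stage. At the transition state, C6-C2 and C4-C5 are about equally far along. The two forming bonds have made 25% of their change in bond order on average at the transition state. That brings us to where the saddle point lies on the road from complex to ring. The blind forecast that the transition state would be early holds: the transition state is early.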